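`C[Se@@:9](=[O:5])[C:2]1(C)CCCCC[CH2:3]1`

Note to self: start with what hangs where. C2 carries a methyl group and the selenium, and its neighbour C3 carries H3. Se9 carries a second methyl group and a doubly bonded O5. The carbon ring of the reactant has seven members.

The whole step as drawn: `C[Se@@:9](=[O:5])[C:2]1(C)CCCCC[CH2:3]1>>C[Se:9][OH:5].C[C:2]1=[CH:3]CCCCC1`.

The step drawn here, read from left to right, is a selenoxide syn elimination.

Reading the drawing, H3-O5 forms, H3-C3 breaks, C2-Se9 breaks, and C3-C2 rises to a double bond. Se9 leaves with its methyl group and O5, which now holds the former H3. The ring stays closed and keeps the methyl group on C2.

What should this cost? The forecaster reasoned that O5 is strongly basic and would pull H3 readily. It thought the C2-Se9 bond weak enough to break cheaply. The forecaster argued that the long bonds to selenium would give the cyclic arrangement room. The forecaster expected the emerging trisubstituted double bond to ease the passage. All of that should make for an easy climb. For the overall energy, the forecaster reasoned that C2-Se9 and H3-C3 would be traded for a strong H3-O5 bond and a pi bond. It expected the lost selenium-oxygen double-bond character to offset some of that gain. The step should then run downhill overall.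

Now the height. Unless something else is named, barriers are counted from the reactant at its lowest located minimum and given in electronic energy, in the gas phase, at ωB97M-V/def2-TZVP//B3LYP-D3(BJ)/def2-SVP. The calculation places the saddle point at a barrier of 27.2 kcal/mol above the reactant at its lowest located minimum, in electronic energy at ωB97M-V/def2-TZVP//B3LYP-D3(BJ)/def2-SVP in the gas phase. On the height itself: the blind forecast of 18.0 kcal/mol for the barrier in electronic energy above the reactant at its lowest located minimum at ωB97M-V/def2-TZVP//B3LYP-D3(BJ)/def2-SVP in the gas phase proved 9.2 kcal/mol too low.

Next, the kinds of energy, one at a time, all for the same saddle point. With zero-point energy included, the saddle point has a barrier of 24.1 kcal/mol above the reactant at its lowest located minimum, in electronic energy with zero-point energy at ωB97M-V/def2-TZVP//B3LYP-D3(BJ)/def2-SVP in the gas phase. Enthalpy is next, with a barrier of 23.9 kcal/mol above the reactant at its lowest located minimum, in enthalpy at ωB97M-V/def2-TZVP//B3LYP-D3(BJ)/def2-SVP in the gas phase. Harmonic free energy comes to a barrier of 24.2 kcal/mol above the reactant at its lowest located minimum, in free energy (harmonic, 1 atm) at ωB97M-V/def2-TZVP//B3LYP-D3(BJ)/def2-SVP in the gas phase.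

The treatment of low modes after Grimme places each vibration's entropy between that of a harmonic oscillator and that of a free rotor, the softer the vibration the closer to the rotor, while zero-point energy and enthalpy stay harmonic.

That treatment yields a barrier of 24.1 kcal/mol above the reactant at its lowest located minimum, in free energy (low modes after Grimme, 1 atm) at ωB97M-V/def2-TZVP//B3LYP-D3(BJ)/def2-SVP in the gas phase. Moving the standard state brings a barrier of 24.2 kcal/mol above the reactant at its lowest located minimum, in free energy (harmonic, 1 M) at ωB97M-V/def2-TZVP//B3LYP-D3(BJ)/def2-SVP in the gas phase in the harmonic case and a barrier of 24.1 kcal/mol above the reactant at its lowest located minimum, in free energy (low modes after Grimme, 1 M) at ωB97M-V/def2-TZVP//B3LYP-D3(BJ)/def2-SVP in the gas phase with the low modes handled that way.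

Then the question of where the count begins. A second starting point gives a barrier of 25.7 kcal/mol above the minimum at the reactant end of the path, in electronic energy at ωB97M-V/def2-TZVP//B3LYP-D3(BJ)/def2-SVP in the gas phase.

Last, where the step leads. The smaller basis gives a reaction energy that comes to -12.8 kcal/mol between the minima at the two ends of the path, in electronic energy at B3LYP-D3(BJ)/def2-SVP in the gas phase. The path also has a reaction energy that comes to -8.8 kcal/mol between the minima at the two ends of the path, in electronic energy at ωB97M-V/def2-TZVP//B3LYP-D3(BJ)/def2-SVP in the gas phase. The separated products show a reaction energy that comes to 0.2 kcal/mol between the separate, relaxed molecules of the two sides, in electronic energy at ωB97M-V/def2-TZVP//B3LYP-D3(BJ)/def2-SVP in the gas phase. The blind forecast of -9.0 kcal/mol for the reaction energy in electronic energy between the separate, relaxed molecules of the two sides at ωB97M-V/def2-TZVP//B3LYP-D3(BJ)/def2-SVP in the gas phase proved 9.2 kcal/mol too low.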